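`[H]/[N:4]=[CH:2]/[CH:6]=[CH:8]/N.C=[CH:1]C`

You have an amino group on C8 and, on the other partner, a methyl group and a methylene end on C1: read them off the reaction as drawn, `[H]/[N:4]=[CH:2]/[CH:6]=[CH:8]/N.C=[CH:1]C>>C=[C:1](C)[CH:8](N)/[CH:6]=[CH:2]\[NH2:4]`. A class here gathers steps in which the same bonds change; in this step a carbon-carbon bond forms, a hydrogen-nitrogen bond forms, a carbon-hydrogen bond breaks, a carbon-carbon single bond becomes a double bond, a carbon-carbon double bond becomes a single bond and a carbon-nitrogen double bond becomes a single bond; its fellow members are steps that start from two molecules, from a public data set, recomputed here. The sorting looks at the changing bonds and at which of them share an atom, at nothing beyond in the molecules; the members hold up to 9 non-hydrogen atoms.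

What are the two molecules? One is an open chain of five non-hydrogen atoms: N4, carrying one hydrogen, is double-bonded to C2, C2 is joined to C6, C6 is double-bonded to C8, and C8 carries the amino group. The other is propene, and its reacting atom is the central carbon C1, which bears H1 beside the methyl group and the double bond to the methylene end. Which bonds change? C8-C1 forms and joins the two molecules at the amino end of the chain. H1 passes from carbon to nitrogen: C1-H1 breaks and N4-H1 forms. Along the chain, N4-C2 drops to a single bond, C6-C2 rises to a double bond and C8-C6 drops to a single bond. At the saddle point the reacting atoms form a ring of six atoms: C8, C1, H1, N4, C2 and C6. And what is new in the product? C1 bears C8 in the place of H1, C8 bears the amino group, one hydrogen, C1 and C6, and N4 carries two hydrogens, the former H1 among them.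

Electronic energies in the gas phase, barriers from the separated molecules; both levels on geometries from B3LYP-D3(BJ)/def2-SVP. The barrier of this step: 31.2 kcal/mol at B3LYP-D3(BJ)/def2-SVP; 38.4 kcal/mol at ωB97M-V/def2-TZVP; the move, +7.2 kcal/mol. The class's own record, 51 steps computed alike: a median move of +7.4 kcal/mol, eight of ten from +6.2 kcal/mol to +9.9 kcal/mol: this step lies inside that span. Add the class's median to a barrier at B3LYP-D3(BJ)/def2-SVP: in eight of ten or more of these steps the sum lay within 2.5 kcal/mol of the barrier at ωB97M-V/def2-TZVP; on a next step of the class allow for as much. This step's own barriers, 31.2 kcal/mol at B3LYP-D3(BJ)/def2-SVP and 38.4 kcal/mol at ωB97M-V/def2-TZVP, differ by 7.2 kcal/mol; the class's median added gives a sum of 38.6 kcal/mol, 0.2 kcal/mol away: within the allowance. The 51 steps counted include this step.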